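For the reaction `COC(=O)Oc1ccc([C:3]#[N+:8][S-:1])cc1.[CH:9]#[CH:5]>>COC(=O)Oc1ccc(-[c:3]2[n:8][s:1][cH:5][cH:9]2)cc1`, where along the path does the transition state lie, and how high is the barrier?

Two bonds have to be made, C3-C9 and S1-C5. Neither exists in the reactants: C3 is bonded to N8 and to a carbon of the benzene ring, S1 is bonded to N8 alone, and C9 and C5 are bonded to each other and to one hydrogen each. No bond has to be broken outright, since C3 stays joined to N8 and C9 stays joined to C5. In the reactants, C3-N8 and C9-C5 are drawn as triple bonds; in the product, both are bonds of the new ring.

As drawn, from left to right, this step is a 1,3-dipolar cycloaddition of a nitrile sulfide to an alkyne.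

In the nitrile sulfide, the chain runs from C3 through N8 to S1, with a formal positive charge on N8 and a formal negative charge on S1. C3 stands on a benzene ring, and the para position of that ring carries a methyl carbonate group. No atom of that group changes its bonds as drawn. The alkyne has just two carbons, C9 and C5. C3 and S1 are thus the two ends of the three-atom chain, and each meets one carbon of the alkyne: C3 meets C9, and S1 meets C5. The product carries a five-membered ring of three carbons, one nitrogen and one sulfur. Read around that ring, the sequence is C3, N8, S1, C5, C9 and back to C3. The formal charges on N8 and S1 are gone in the product as drawn.

For the numbers that come next, energies are given in electronic energy at B3LYP-D3(BJ)/def2-SVP in the gas phase, unless something else is named, and a barrier is counted from the complex of the two partners. Throughout, bond orders are Wiberg bond orders in the IAO basis and charges are IAO charges.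

The pairs to watch are C3 with C9 and S1 with C5. At 1% of the stretch of the path in which the bonds change the electronic energy at B3LYP-D3(BJ)/def2-SVP in the gas phase is 9.1 kcal/mol above the complex of the two partners, with C3-C9 at 2.59 Å (bond order 0.07), S1-C5 at 2.95 Å (0.08).

Where does the transition state lie? The transition state comes at 22% of the stretch of the path in which the bonds change. Judged by how far the bond changes have come, the transition state is early.

How high does the transition state stand? The calculation gives a barrier of 12.8 kcal/mol in electronic energy above the complex of the two partners at B3LYP-D3(BJ)/def2-SVP in the gas phase. Beside it stands a barrier of 15.4 kcal/mol in electronic energy above the complex of the two partners at ωB97M-V/def2-TZVP//B3LYP-D3(BJ)/def2-SVP in the gas phase. The path runs in one stage.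

On the product side of the transition state, the atoms to look at are again C3, C9, S1 and C5. At 76% of the stretch of the path in which the bonds change the electronic energy at B3LYP-D3(BJ)/def2-SVP in the gas phase is 40.7 kcal/mol below the complex of the two partners, with C3-C9 at 1.54 Å (bond order 1.07), S1-C5 at 2.22 Å (0.92). The point at 76% of that stretch is not the path's end: its energy stands 35.4 kcal/mol above the minimum at the product end of the path. The whole step has a reaction energy of -76.1 kcal/mol in electronic energy between the minima at the two ends of the path at B3LYP-D3(BJ)/def2-SVP in the gas phase.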